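`N#Cc1cccc([CH2:6][OH:3])c1.C/[CH:4]=[N:9]/C>>N#Cc1cccc([CH:6]=[O:3])c1.C[CH2:4][NH:9]C`

`FC(F)[CH2:6][OH:3].C/[CH:4]=[N:9]/C>>FC(F)[CH:6]=[O:3].C[CH2:4][NH:9]C`

Read from left to right, both reactions drawn here are of one class: each is an uncatalysed transfer of two hydrogens from an alcohol to an imine.

Both reactions share the same imine partner and the same set of reacting atoms. In the imine, C4 and N9 are joined by a double bond, and each of these two atoms carries a methyl group. The other partner is a primary alcohol, whose carbon C6 bears the hydrogen H6 and the hydroxyl oxygen O3, with the hydrogen H3 on O3. Two bonds form and two break: H6-C6 breaks and H6-C4 forms, while O3-H3 breaks and H3-N9 forms. C6-O3 rises to a double bond, and C4-N9 drops to a single bond. The one group that is changed stands directly on C6, a reacting atom that loses its bond to H6. In the 3-cyanophenyl member, this group is a benzene ring with a cyano group meta to the ring carbon attached to C6. In the difluoromethyl member, it is a single carbon bearing two fluorines and one hydrogen. Each alcohol becomes the aldehyde with the same group on C6. The imine becomes the same secondary amine in both reactions, with ethyl and methyl groups on N9 and with the former H3 on N9.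

The zero of both barriers is the separated molecules; the barriers are given at B3LYP-D3(BJ)/def2-SVP, in the gas phase, all of them; both kinds of energy rest on the geometries computed at B3LYP-D3(BJ)/def2-SVP, and the harmonic frequencies are computed there too; gaps of 1.0 kcal/mol or less are left uncalled; 298.15 K and 1 atm, ideal gas, are the conditions of the free energies; at the saddle point the two molecules move as one: of two molecules' translation and rotation only one molecule's is left, and the free energy counts that loss where the electronic energy does not. In electronic energy, the 3-cyanophenyl member has a barrier of 15.7 kcal/mol and the difluoromethyl member one of 17.1 kcal/mol, a gap of 1.4 kcal/mol with the 3-cyanophenyl member as the lower. In free energy the calculation gives 26.3 kcal/mol for the 3-cyanophenyl member and 28.3 kcal/mol for the difluoromethyl member; the gap is 2.0 kcal/mol, and the lower barrier is the 3-cyanophenyl member's. Between electronic energy and free energy the two barriers move by +10.6 kcal/mol (the 3-cyanophenyl member) and +11.2 kcal/mol (the difluoromethyl member); taken as the difluoromethyl member's barrier less the 3-cyanophenyl member's, the gap is +1.4 kcal/mol in electronic energy and +2.0 kcal/mol in free energy, a move of 0.6 kcal/mol. For the 192 pairs counted in this class, which 189 reactions make up, the median size of a barrier's move is 10.4 kcal/mol, that of a gap's move 0.4 kcal/mol; 1.0 kcal/mol or less is the move of eight gaps in ten; taken over the 103 pairs whose gap is called in electronic energy: the same order in free energy in 88, the other order in none, too close to call in 15; the class's count takes in this pair too. As for a further pair of this class, the estimate of the gap in free energy is the gap in electronic energy, to within 1.0 kcal/mol in eight cases of ten; against a gap's 0.4 kcal/mol, a barrier's own median move is 10.4 kcal/mol: twice as much or more; none of these numbers says how accurate the harmonic treatment is. This pair's own move of the gap, 0.6 kcal/mol, lies within the 1.0 kcal/mol that covers eight cases of ten; and the order stands: the lower barrier is the 3-cyanophenyl member's in electronic energy and in free energy.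

How often such an estimate holds was counted on some computed cases of the class; for further cases it may hold less often.

On the same geometries the more reliable ωB97M-V/def2-TZVP gives electronic barriers of 26.0 kcal/mol for the 3-cyanophenyl member and 28.2 kcal/mol for the difluoromethyl member.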